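The question is how high the barrier of this step stands and which number that word refers to.

In `CCC(=O)[N-:6][N+:7](C)=[CH2:3]`, N6 carries a formal negative charge and the propanoyl group. Its neighbour N7 carries a formal positive charge and a methyl group, and the methylene end C3 is double-bonded to N7. In `c1cc([C:4]#[CH:1])co1`, the alkyne carbon C4 bears the furan ring, and C1 is the terminal alkyne carbon. The step as drawn is `CCC(=O)[N-:6][N+:7](C)=[CH2:3].c1cc([C:4]#[CH:1])co1>>CCC(=O)[N:6]1[N:7](C)[CH2:3][C:4](c2ccoc2)=[CH:1]1`. C3-C4 and N6-C1 form as new bonds. C3-N7 drops to a single bond, and C4-C1 goes from a triple to a double bond. The drawn product holds a five-membered ring. As drawn, from left to right, this step is a 1,3-dipolar cycloaddition of an azomethine imine to an alkyne.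

The forecaster reasoned that the acyl group would stabilise the dipole and leave it moderately reactive. It judged the terminal alkyne a decent dipolarophile that would lack activation. Forming two sigma bonds should cost part of the dipole's stabilisation. The forecaster reasoned that an early, asynchronous C3-C4 bond would offset that cost. The forecaster also reasoned that an alkyne pi bond and the dipole's formal double bond would be traded for two sigma bonds. It expected a release of energy, with the new double bond conjugated with the furan.

What follows is electronic energy at ωB97M-V/def2-TZVP on geometries from B3LYP-D3(BJ)/def2-SVP in the gas phase, with each barrier counted from the separated molecules, wherever nothing else is named. The calculation finds a 14.3 kcal/mol barrier in electronic energy above the separated molecules at ωB97M-V/def2-TZVP//B3LYP-D3(BJ)/def2-SVP in the gas phase. The blind forecast of 16.0 kcal/mol for the barrier in electronic energy above the separated molecules at ωB97M-V/def2-TZVP//B3LYP-D3(BJ)/def2-SVP in the gas phase lies 1.7 kcal/mol over the calculated value and counts as a hit.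

The same saddle point carries other numbers. The zero-point term brings a 15.3 kcal/mol barrier in electronic energy with zero-point energy above the separated molecules at ωB97M-V/def2-TZVP//B3LYP-D3(BJ)/def2-SVP in the gas phase. At B3LYP-D3(BJ)/def2-SVP in the gas phase, electronic energy with zero-point energy in place of electronic energy moves the barrier, counted from the separated molecules, by 1.0 kcal/mol: the two values count as about the same. Next comes a 15.0 kcal/mol barrier in enthalpy above the separated molecules at ωB97M-V/def2-TZVP//B3LYP-D3(BJ)/def2-SVP in the gas phase. At B3LYP-D3(BJ)/def2-SVP in the gas phase, enthalpy in place of electronic energy moves the barrier, counted from the separated molecules, by 0.7 kcal/mol: the two values count as about the same.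

The quantity that fixes the rate constant of a step is the climb to the saddle point with thermal motion counted in. The harmonic treatment gives a 28.1 kcal/mol barrier in free energy (harmonic, 1 atm) above the separated molecules at ωB97M-V/def2-TZVP//B3LYP-D3(BJ)/def2-SVP in the gas phase. At B3LYP-D3(BJ)/def2-SVP in the gas phase, free energy (harmonic, 1 atm) in place of electronic energy raises the barrier, counted from the separated molecules, by 13.8 kcal/mol. The treatment of the low modes brings a 29.0 kcal/mol barrier in free energy (low modes after Grimme, 1 atm) above the separated molecules at ωB97M-V/def2-TZVP//B3LYP-D3(BJ)/def2-SVP in the gas phase. A change of standard state brings a 26.2 kcal/mol barrier in free energy (harmonic, 1 M) above the separated molecules at ωB97M-V/def2-TZVP//B3LYP-D3(BJ)/def2-SVP in the gas phase. At B3LYP-D3(BJ)/def2-SVP in the gas phase, free energy (harmonic, 1 M) in place of electronic energy raises the barrier, counted from the separated molecules, by 11.9 kcal/mol. Both changes at once give a 27.1 kcal/mol barrier in free energy (low modes after Grimme, 1 M) above the separated molecules at ωB97M-V/def2-TZVP//B3LYP-D3(BJ)/def2-SVP in the gas phase.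

The step leads to the product. The path ends with a reaction energy of -59.3 kcal/mol in electronic energy between the minima at the two ends of the path at ωB97M-V/def2-TZVP//B3LYP-D3(BJ)/def2-SVP in the gas phase. The geometry method has a reaction energy of -59.6 kcal/mol in electronic energy between the minima at the two ends of the path at B3LYP-D3(BJ)/def2-SVP in the gas phase. The calculation also holds a reaction energy of -64.6 kcal/mol in electronic energy between the separate, relaxed molecules of the two sides at ωB97M-V/def2-TZVP//B3LYP-D3(BJ)/def2-SVP in the gas phase. For the overall step, the blind forecast of -50.0 kcal/mol for the reaction energy in electronic energy between the separate, relaxed molecules of the two sides at ωB97M-V/def2-TZVP//B3LYP-D3(BJ)/def2-SVP in the gas phase lies 14.6 kcal/mol over the calculated value.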